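`C[Si](C)(C)[C@:7]12[CH:9]=[CH:6][C@H:4]([O:1][C:5]1=O)[CH:11]=[C:2]2C(F)F>>C[Si](C)(C)[c:7]1[cH:9][cH:6][cH:4][cH:11][c:2]1C(F)F.O=[C:5]=[O:1]`

`C[Si](C)(C)[C@:7]12[CH:9]=[CH:6][C@H:4]([O:1][C:5]1=O)[CH:11]=[C:2]2Br>>C[Si](C)(C)[c:7]1[cH:9][cH:6][cH:4][cH:11][c:2]1Br.O=[C:5]=[O:1]`

Taken from left to right as drawn, the one reaction is a retro-Diels-Alder loss of carbon dioxide from the bicyclic adduct of a 2-pyrone and an alkyne and so is the other.

The same bicyclic skeleton stands on the left-hand side of the difluoromethyl member and of the bromo member: bridgehead atoms C7 and C4 are joined through C9 and C6, through C2 and C11, and through C5 and O1, with a carbonyl oxygen on C5 and a trimethylsilyl group on C7. The right-hand side of each reaction holds two separate molecules: carbon dioxide, made up of C5, O1 and the carbonyl oxygen, and a benzene ring built from the remaining skeleton atoms. Two bonds break, C7-C5 and C4-O1, and no bond forms between atoms that are unconnected on the left-hand side. O1-C5 rises to a double bond. In the ring, C7-C9, C7-C2, C6-C4 and C4-C11, drawn single on the left-hand side, gain double-bond character, while C9-C6 and C2-C11, drawn double there, become bonds of the benzene ring.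

The one group that is changed stands on C2: a difluoromethyl group in the difluoromethyl member, a bromine atom in the bromo member. On the left-hand side, C2 is an end of C7-C2 and of C2-C11 and lies next to C7, an end of the breaking C7-C5, while it is an end of neither breaking bond. On the right-hand side, the group stands on C2 of the benzene ring, next to C7 and its trimethylsilyl group.

Neither the kind of energy nor the medium changes: each number is an electronic reaction energy in the gas phase; a difference of 1.0 kcal/mol or less is too close to call; above that, the lower reaction energy is the more negative or less positive one; structures are not part of the comparison: reactants and products are those optimised at B3LYP-D3(BJ)/def2-SVP for both levels; a reaction energy is, for both members, the difference between the separate, relaxed molecules of the two sides, left-hand side subtracted from right-hand side.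

The difluoromethyl member's reaction energy at M06-2X/def2-TZVP amounts to -46.8 kcal/mol, the bromo member's to -48.2 kcal/mol; the two differ by 1.4 kcal/mol, with the bromo member the lower.

At ωB97M-V/def2-TZVP, -44.1 kcal/mol is computed as the reaction energy of the difluoromethyl member, -45.7 kcal/mol as that of the bromo member: a difference of 1.6 kcal/mol, and the bromo member lies lower.

Run the bromo member's reaction forwards and the difluoromethyl member's backwards, on paper: the energy of that exchange is the bromo member's reaction energy less the difluoromethyl member's.

On going from M06-2X/def2-TZVP to ωB97M-V/def2-TZVP the reaction energy of the difluoromethyl member shifts by +2.7 kcal/mol, the one of the bromo member by +2.5 kcal/mol; that takes the difference from -1.4 kcal/mol to -1.6 kcal/mol: a change of 0.2 kcal/mol.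

For 326 pairs from 245 reactions of the class, the median shift of a reaction energy is 2.7 kcal/mol in size, the median change of a difference 0.2 kcal/mol; eight in ten differences change by 0.3 kcal/mol or less; ranking is possible at M06-2X/def2-TZVP for 242 pairs: at ωB97M-V/def2-TZVP the ranking comes out the same in 228, opposite in none, too close to call in 14; this pair was itself counted.

If the pair is a new one of this class, take the difference at ωB97M-V/def2-TZVP to be its value at M06-2X/def2-TZVP: within 0.3 kcal/mol of that value eight times out of ten; the lower member stays the lower in 228 of 242 pairs that can be ranked; one reaction energy alone shifts by 2.7 kcal/mol in the median, at least double the 0.2 kcal/mol of a difference; what is measured is the change of level, not the error of either level.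

This pair: a change of 0.2 kcal/mol in the difference, within the 0.3 kcal/mol that covers eight pairs in ten; and the bromo member keeps the lower reaction energy from M06-2X/def2-TZVP to ωB97M-V/def2-TZVP.

How often such an estimate holds was counted on some computed cases of the class; for further cases it may hold less often.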